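Bonds to break in `C[C@@H:3]1[CH:8]=[C:6](c2cccc(Cl)c2)[CH2:5][S:1]1(=O)=O>>C/[CH:3]=[CH:8]\[C:6](c1cccc(Cl)c1)=[CH2:5].O=[S:1]=O`: C3-S1 and C5-S1, both at the sulfur, and no pair of atoms gets a new bond between them. The reactant is a five-membered ring of four carbons and one sulfur, with one double bond in the ring. S1 carries two oxo oxygens and sits between C3 and C5. C3 is a stereogenic carbon with a methyl group and one hydrogen, and it is bonded to C8. C8 carries one hydrogen and holds the ring double bond to C6. C6 bears a chlorophenyl group, with the chlorine meta to the point of attachment, and C5 is a methylene carbon between C6 and S1. With both of its carbon bonds gone, the sulfur leaves with its two oxygens as sulfur dioxide, a small molecule of its own. The four carbons of the ring open into a chain, a diene. C3-C8 rises to a double bond, C6-C5 rises to a double bond, and C8-C6 drops to a single bond. The new double bond at C3 is drawn in the (Z) form, with the methyl group and C6 on the same side, and C5 is now a methylene end.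

Of this reaction's class 35 reactions are computed by us and summarised on a card (the numbers of one class's reactions, counted together); each is, as drawn, a cheletropic loss of sulfur dioxide from a 3-sulfolene to a diene; they all start from a 3-sulfolene with a methyl group on a saturated ring carbon and a group on a double-bond carbon; where a reaction has more than one path, the card counts the one that forms the new stereogenic double bond in the (Z) form. What changes across the card's reactions: the group on the double-bond carbon farther from the methyl group; apart from that they are drawn alike. The setting: electronic energy, ωB97M-V/def2-TZVP//B3LYP-D3(BJ)/def2-SVP, the gas phase; a barrier is measured from the minimum at the reactant end of the path. The card's median barrier is 37.7 kcal/mol, and eight of ten of its barriers lie between 36.5 kcal/mol and 39.0 kcal/mol. Tried on its own members, each left out in turn, the median of the others misses the calculated barrier by 0.9 kcal/mol on the mean; 94% of these estimates lie within two kcal/mol. Made without this reaction, the estimate is 37.7 kcal/mol. This reaction's calculated barrier is 37.5 kcal/mol. That lies inside the span of the card's middle eight tenths. By 0.2 kcal/mol the estimate is too high: a miss smaller than the card's mean error, 0.9 kcal/mol. Of the two breaking bonds the card counts, in each reaction, the shorter and the longer; at the saddle point, the shorter breaking bond (C5-S1 here): between 2.16 Å and 2.30 Å in eight of ten of the card's reactions, 2.24 Å by the card's estimate, 2.19 Å in the calculation; the longer breaking bond (C3-S1 here): between 2.42 Å and 2.52 Å in eight of ten of the card's reactions, 2.46 Å by the card's estimate, 2.51 Å in the calculation.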